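Question: for the step `N/[CH:9]=[C:1](\O)[NH:6][C:2](=O)O>>[H]/[N:6]=[C:1](\O)[CH:9](N)[C:2](=O)O`, how high is the barrier at the level of the geometries and at the other levels applied to them?

Answer. Start with the groups around the reacting atoms in `N/[CH:9]=[C:1](\O)[NH:6][C:2](=O)O`. C9 is an alkene carbon that bears an amino group and one hydrogen, and it is doubly bonded to C1. C1 carries a hydroxyl group and the nitrogen N6. N6 bears one hydrogen and is bonded to C2, the carbon of a carboxyl group. In the product `[H]/[N:6]=[C:1](\O)[CH:9](N)[C:2](=O)O` this carboxyl group sits on C9, while N6 keeps its hydrogen and is drawn doubly bonded to C1.

From these two drawings the changes can be read directly. N6-C2 breaks and C2-C9 forms, so the carboxyl group moves from the nitrogen to the carbon two atoms away. N6-C1 rises to a double bond. C1-C9 drops to a single bond. At the saddle point the reacting atoms C2, N6, C1 and C9 form a ring of four atoms.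

The saddle point and the minima on both sides of it were optimised at B3LYP-D3(BJ)/def2-SVP; every other level is a single point on those geometries. Three things are open. How high is the barrier at each level? What does the dispersion term contribute to it? By how much does the change of level shift it?

As for the convention, what follows is electronic energy at B3LYP-D3(BJ)/def2-SVP in the gas phase wherever nothing else is named, with each barrier counted from the minimum at the reactant end of the path. For the migration of the carboxyl group, on the geometries optimised at B3LYP-D3(BJ)/def2-SVP, the saddle point's and those of the minima on both sides, the barrier in electronic energy above the minimum at the reactant end of the path in the gas phase comes to 54.2 kcal/mol at B3LYP-D3(BJ)/def2-SVP, 54.5 kcal/mol at B3LYP/def2-SVP and 53.1 kcal/mol at M06-2X/def2-TZVP.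

The reaction energies come next. Between `N/C=C(\O)NC(=O)O` and `[H]/N=C(\O)C(N)C(=O)O` the geometry's own level yields a reaction energy in electronic energy between the minima at the two ends of the path at B3LYP-D3(BJ)/def2-SVP in the gas phase that comes to 0.5 kcal/mol. With the dispersion term left out there is a reaction energy in electronic energy between the minima at the two ends of the path at B3LYP/def2-SVP//B3LYP-D3(BJ)/def2-SVP in the gas phase that comes to 1.5 kcal/mol. The third level has a reaction energy in electronic energy between the minima at the two ends of the path at M06-2X/def2-TZVP//B3LYP-D3(BJ)/def2-SVP in the gas phase that comes to -0.1 kcal/mol.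

Now the shifts in the barrier. On the dispersion term, at B3LYP-D3(BJ)/def2-SVP, in electronic energy, the D3(BJ) dispersion term moves the barrier, counted from the minimum at the reactant end of the path, by 0.3 kcal/mol, which counts as about the same. As for the remaining level, going from B3LYP-D3(BJ)/def2-SVP to M06-2X/def2-TZVP//B3LYP-D3(BJ)/def2-SVP, in electronic energy in the gas phase, lowers the barrier, counted from the minimum at the reactant end of the path, by 1.1 kcal/mol.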